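How much does it cost this aryl radical to reach the end of its own allyl group? Let us put the step on the board: `Clc1cc([c:6]c(n1)OC(C)C)N(C(Nc1cc(Cl)nc(Cl)c1)=O)C[CH:4]=[CH2:5]>>CC(Oc1nc(cc2[c:6]1[CH2:5][CH:4]CN2C(Nc1cc(nc(Cl)c1)Cl)=O)Cl)C`. We begin with the reactant. C6 is a ring carbon with an open valence, and it sits between the ring carbon that carries the isopropoxy group and the ring carbon that carries the urea nitrogen. That nitrogen also carries the allyl group, where C4 and C5 are drawn double-bonded and C5 is the terminal methylene. As drawn, the step is an attack of an aryl radical on an allyl group that closes a six-membered ring. The new bond is C5-C6. Nothing is drawn as breaking. C5-C4 turns into a single bond, and the product shows its unpaired electron on C4. The product also carries a new six-membered ring, fused to the ring that bears the isopropoxy group. So two questions stand on the board. At the saddle point, how far apart are C5 and C6? And how does C5-C4 there compare with the same bond in the reactant? For the alkene carbons we note C5-C4 measuring 1.33 Å at the reactant end. Beside it stands C5-C6 measuring 2.34 Å in the transition state, with a C5-C4 length of 1.34 Å at the saddle. The finished ring has a C5-C6 length of 1.51 Å at the product end, and C5-C4 measuring 1.48 Å at the path's end. We turn to energy: what is the barrier, and where does the step come out? A neural network potential named OrbMol v2 yielded both geometries and energies. For what comes now, numbers mean gas-phase free energy (298 K and 1 atm, low modes treated after Grimme), counted from the minimum on the reactant side. Closing the ring costs a 2.8 kcal/mol barrier. For the whole step we write down a reaction energy that comes to -42.9 kcal/mol from start to end of the path. The path started from one starting conformer. The potential was trained to match ωB97M-V/def2-TZVPD.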